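Both reactants are four-membered ring ketones, and they differ in one group. In `O=[C:9]1[CH:2]=[C:8](C(F)(F)F)[C@@H:4]1C(F)F` and `O=[C:9]1[CH:2]=[C:8](C(F)(F)F)[C@@H:4]1C1OCCO1` the carbonyl carbon C9 is bonded to C2 and to C4, C2 carries a double bond to C8, and C8 bears a trifluoromethyl group. The group that varies stands on C4: a difluoromethyl group in the one member, a dioxolanyl group in the other. The ring opens as in `O=[C:9]1[CH:2]=[C:8](C(F)(F)F)[C@@H:4]1C(F)F>>O=[C:9]=[CH:2]/[C:8](C(F)(F)F)=[CH:4]\C(F)F`. C9-C4 breaks, C9-C2 rises to a double bond, C8-C4 rises to a double bond, and C2-C8 drops to a single bond. The change therefore sits directly on an atom that loses a bond, while the trifluoromethyl group on C8 stays the same in both members.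

Three questions are open. How high is the barrier in each member? Where on the path does each transition state stand, and what charge do the two ends of the breaking bond carry there? Where does each step end?

Energies are given in electronic energy at ωB97M-V/def2-TZVP//B3LYP-D3(BJ)/def2-SVP in the gas phase, unless something else is named, and a barrier is counted from the minimum at the reactant end of the path. Across the pair, from the difluoromethyl member to the 1,3-dioxolan-2-yl member the barrier in electronic energy above the minimum at the reactant end of the path at ωB97M-V/def2-TZVP//B3LYP-D3(BJ)/def2-SVP in the gas phase goes up by 1.5 kcal/mol, from 29.4 kcal/mol to 30.9 kcal/mol.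

The two saddle points come next. Charges are IAO charges and bond orders are Wiberg bond orders in the IAO basis, at B3LYP-D3(BJ)/def2-SVP. As for their place on the path, the transition state is late in both members.

The bond to ask about is the one that breaks, on the atom that carries the varied group. Its two ends are C9 and C4. For these atoms, the two members are about the same in the charge on C9 and the charge on C4, all at the transition state.

The step ends in the open-chain products `O=[C:9]=[CH:2]/[C:8](=[CH:4]\C(F)F)C(F)(F)F` and `O=[C:9]=[CH:2]/[C:8](=[CH:4]\C1OCCO1)C(F)(F)F`, each with the varied group still on C4. Between these ends, the reaction energy in electronic energy between the minima at the two ends of the path at ωB97M-V/def2-TZVP//B3LYP-D3(BJ)/def2-SVP in the gas phase for the 1,3-dioxolan-2-yl member, -1.7 kcal/mol, is higher than that for the difluoromethyl member, -3.0 kcal/mol.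

How far does the effect on the barrier hang on the level of theory? One member has a 26.8 kcal/mol barrier in electronic energy above the minimum at the reactant end of the path at B3LYP-D3(BJ)/def2-SVP in the gas phase for the difluoromethyl member. The other has a 27.2 kcal/mol barrier in electronic energy above the minimum at the reactant end of the path at B3LYP-D3(BJ)/def2-SVP in the gas phase for the 1,3-dioxolan-2-yl member.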